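The bonds to be made in `O=[CH:7][CH2:6]C/[CH:2]=[N:8]\O>>O=[CH:7][N:8](O)[CH:2]1C[CH2:6]1` are C6-C2 and C7-N8, and the bond to be broken is C6-C7. In this step a carbon-carbon bond forms, a carbon-nitrogen bond forms, a carbon-carbon bond breaks and a carbon-nitrogen double bond becomes a single bond; the steps of its class, steps that start from one molecule, taken from a public data set and computed anew, all share this pattern of bonds between the same elements. Membership goes by the changing bonds and by which of them share an atom, not by what else the molecule bears; the largest member has 10 non-hydrogen atoms. The reactant is an open chain of four carbons, with an aldehyde at one end and an oxime at the other. C7 is the aldehyde carbon, bearing the oxygen and one hydrogen. C6 is the methylene carbon bonded to it, and a second methylene, unlabelled, links C6 to C2. C2 is the oxime carbon; it bears one hydrogen and is double-bonded to N8, which carries the hydroxyl group. Where C6-C7 is lost, the formyl group, C7 with its oxygen and hydrogen, parts from C6, and the new bond C7-N8 places it on the oxime nitrogen. C6-C2 closes a three-membered ring with the unlabelled methylene, and C2-N8 drops to a single bond. The product is a formamide: N8 now bears the formyl group, the hydroxyl group and C2, and C2 and C6 are ring carbons of a cyclopropane. Gas phase, electronic energies, barriers from the minimum at the reactant end of the path; the geometries come from B3LYP-D3(BJ)/def2-SVP. From B3LYP/def2-SVP to B3LYP-D3(BJ)/def2-SVP this step's barrier goes from 77.3 kcal/mol to 77.0 kcal/mol: by -0.3 kcal/mol. For that change the class's median is -0.6 kcal/mol over 101 steps computed alike; eight of ten lie between -1.7 kcal/mol and 0.0 kcal/mol; this step lies inside that span. A median move of -0.6 kcal/mol is less than the scatter around it: the allowance counts for more than the median; take the barrier at B3LYP/def2-SVP of a next step computed alike and add the median of its class; the barrier at B3LYP-D3(BJ)/def2-SVP should lie within 1.1 kcal/mol of that: eight of ten or more of the counted steps lay inside. This step's own barriers, 77.3 kcal/mol at B3LYP/def2-SVP and 77.0 kcal/mol at B3LYP-D3(BJ)/def2-SVP, differ by 0.3 kcal/mol; the sum with the median, 76.7 kcal/mol, is 0.3 kcal/mol off, within the allowance. This step is one of the 101 steps counted.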